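The ring of atoms in which the bonds change has five members at the saddle point, and the reaction as drawn names them: `CC/[C:4](C)=[S+:7]/[O-:1].COC(=O)[CH:3]=[CH2:8]>>CC[C@@:4]1(C)[S:7][O:1][CH2:8][C@H:3]1C(=O)OC`. Going round, they are C4, S7, O1, C8 and C3. As drawn, from left to right, this step is a 1,3-dipolar cycloaddition of a sulfine (a thiocarbonyl oxide) to an alkene.

On the left, C4 carries a methyl and an ethyl group and is doubly bonded to S7, which bears a positive formal charge. S7 is joined to O1, which bears a negative formal charge. In the second molecule, C3 carries the ester group and is doubly bonded to the methylene end, C8. The structures say what must change. C4-C3 forms and O1-C8 forms, and with these two new bonds a ring closes, in which S7 and O1 remain joined. C4-S7 drops to a single bond, and C3-C8 drops to a single bond. The transition state is endo, with the ester carbonyl group s-trans to the reacting C3-C8 double bond.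

The saddle point and the minima on both sides were optimised at B3LYP-D3(BJ)/def2-SVP, in gas phase. Every other level in this discussion is a single point on those geometries. How high is the barrier at the geometry's own level, how far does the number differ at the others, and what becomes of the reaction energy? In what follows, barriers are counted from the separated molecules; unless something else is named they are given in electronic energy, in the gas phase, at B3LYP-D3(BJ)/def2-SVP.

Consider the shifts, taking the levels by basis set. Staying with the basis set of the geometry's own level, in electronic energy in the gas phase, the change from B3LYP-D3(BJ)/def2-SVP to B3LYP/def2-SVP//B3LYP-D3(BJ)/def2-SVP raises the barrier, counted from the separated molecules, by 11.6 kcal/mol. Next come the two levels that share a basis set. For the first of them, in electronic energy in the gas phase, the change from B3LYP-D3(BJ)/def2-SVP to M06-2X/6-311+G(d,p)//B3LYP-D3(BJ)/def2-SVP raises the barrier, counted from the separated molecules, by 4.9 kcal/mol. For the second, in electronic energy in the gas phase, the change from B3LYP-D3(BJ)/def2-SVP to ωB97X-D/6-311+G(d,p)//B3LYP-D3(BJ)/def2-SVP raises the barrier, counted from the separated molecules, by 9.2 kcal/mol. For the last level, which has a basis set of its own, in electronic energy in the gas phase, the change from B3LYP-D3(BJ)/def2-SVP to PBE0-D3(BJ)/def2-TZVP//B3LYP-D3(BJ)/def2-SVP raises the barrier, counted from the separated molecules, by 9.1 kcal/mol.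

Now the barriers themselves, in the same order. The level of the geometry has a 6.7 kcal/mol barrier in electronic energy above the separated molecules at B3LYP-D3(BJ)/def2-SVP in the gas phase. The calculation next gives an 18.2 kcal/mol barrier in electronic energy above the separated molecules at B3LYP/def2-SVP//B3LYP-D3(BJ)/def2-SVP in the gas phase. The step then has an 11.6 kcal/mol barrier in electronic energy above the separated molecules at M06-2X/6-311+G(d,p)//B3LYP-D3(BJ)/def2-SVP in the gas phase. Next comes a 15.8 kcal/mol barrier in electronic energy above the separated molecules at ωB97X-D/6-311+G(d,p)//B3LYP-D3(BJ)/def2-SVP in the gas phase. The series ends with a 15.8 kcal/mol barrier in electronic energy above the separated molecules at PBE0-D3(BJ)/def2-TZVP//B3LYP-D3(BJ)/def2-SVP in the gas phase.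

What remains is the step as a whole, from the relaxed reactants to the relaxed product with its closed ring. The geometry's own level yields a reaction energy of -37.1 kcal/mol in electronic energy between the separate, relaxed molecules of the two sides at B3LYP-D3(BJ)/def2-SVP in the gas phase. Next in the order stands a reaction energy of -27.4 kcal/mol in electronic energy between the separate, relaxed molecules of the two sides at B3LYP/def2-SVP//B3LYP-D3(BJ)/def2-SVP in the gas phase. The computed value then is a reaction energy of -40.1 kcal/mol in electronic energy between the separate, relaxed molecules of the two sides at M06-2X/6-311+G(d,p)//B3LYP-D3(BJ)/def2-SVP in the gas phase. Beyond it comes a reaction energy of -35.3 kcal/mol in electronic energy between the separate, relaxed molecules of the two sides at ωB97X-D/6-311+G(d,p)//B3LYP-D3(BJ)/def2-SVP in the gas phase. The series closes with a reaction energy of -27.7 kcal/mol in electronic energy between the separate, relaxed molecules of the two sides at PBE0-D3(BJ)/def2-TZVP//B3LYP-D3(BJ)/def2-SVP in the gas phase. Outside that comparison, ωB97M-V/def2-TZVP, which benchmarks usually find more accurate, gives this step a barrier of 18.5 kcal/mol and a reaction energy of -29.4 kcal/mol on the same geometries.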